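`C[CH:4](C)[O:7][N:1]=[C:3](N)N`

Two bonds to one hydrogen carry this step. C4-H4 breaks, and C3-H4 forms. The hydrogen H4 leaves the carbon C4, which bears two methyl groups and the oxygen O7, and ends on the carbon C3, which bears two amino groups and the nitrogen N1.

The reactant is `C[CH:4](C)[O:7][N:1]=[C:3](N)N`. Read along its chain, C4 is joined to O7, O7 to N1, and N1 is drawn with a double bond to C3. The hydrogen therefore travels from one end of a chain of four atoms to the other end.

The product is `C[C-:4](C)/[O+:7]=[N:1]\[CH:3](N)N`. As drawn, C4 now has a formal negative charge and O7 a formal positive one, the double bond stands between O7 and N1, and C3 has four single bonds, one of them to the former H4. The whole change is `C[CH:4](C)[O:7][N:1]=[C:3](N)N>>C[C-:4](C)/[O+:7]=[N:1]\[CH:3](N)N`.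

Three questions are open. How many stages does the path have? Where along it does the transition state lie, and what do the two bonds to H4 look like there? How high is the barrier?

The shape of the path comes first. In the calculation, the path has a single stage.

To follow H4 between its two carbons, a measure of bonding is needed beside the distances: the bond orders are of Wiberg's kind, in the IAO basis. An energy scale is needed as well, and the level is B3LYP-D3(BJ)/def2-SVP in the gas phase and the energies are given in electronic energy, unless something else is named; a barrier is counted from the minimum at the reactant end of the path.

Where does the saddle point stand? According to the computed path, the transition state lies at 45% of the stretch of the path in which the bonds change. A second reading goes by the bonds themselves: judged by how far the bond changes have come, the transition state is late.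

What to look at there is the hydrogen and its distance to either carbon. In the optimised saddle-point structure, 45% into the stretch of the path in which the bonds change, the electronic energy at B3LYP-D3(BJ)/def2-SVP in the gas phase stands at 80.1 kcal/mol above the minimum at the reactant end of the path; C3-H4 is 1.29 Å long (bond order 0.59), C4-H4 is 1.62 Å long (0.32).

How far along is each of the two bonds when it has changed by one half? For the bond being made, C3-H4 is half changed at 38% of the stretch of the path in which the bonds change. For the bond being given up, C4-H4 is half changed at 38% of that stretch.

How high is the climb, then? The path's own top gives a barrier in electronic energy above the minimum at the reactant end of the path at B3LYP-D3(BJ)/def2-SVP in the gas phase that comes to 80.1 kcal/mol. A single-point energy on the same geometries yields a barrier in electronic energy above the minimum at the reactant end of the path at ωB97M-V/def2-TZVP//B3LYP-D3(BJ)/def2-SVP in the gas phase that comes to 85.8 kcal/mol.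

What remains is the product end of the stretch. The things to look at are again H4 and its two carbons, and the energy at which the molecule stands once the hydrogen has settled on C3. Close to the end of the bond changes, 98% into the stretch of the path in which the bonds change, the electronic energy at B3LYP-D3(BJ)/def2-SVP in the gas phase stands at 73.6 kcal/mol above the minimum at the reactant end of the path; C3-H4 is 1.13 Å long (bond order 0.86), C4-H4 is 2.11 Å long (0.06).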